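`COC(=O)[C@@:3]12C[C@@](C)(Cl)[C@@H:4]([CH:7]=[CH:5]1)[O:6][C:9]2=O`

The bonds to find are C3-C9 and C4-O6: `COC(=O)[C@@:3]12C[C@@](C)(Cl)[C@@H:4]([CH:7]=[CH:5]1)[O:6][C:9]2=O>>COC(=O)[C:3]1=[CH:5][CH:7]=[CH:4][C@](C)(Cl)C1.O=[C:9]=[O:6]`. As drawn, from left to right, this step is a retro-Diels-Alder loss of carbon dioxide from the bicyclic adduct of a 2-pyrone and an alkene.

What is the reactant? It is a bicycle, `COC(=O)[C@@:3]12[CH:5]=[CH:7][C@@H:4]([O:6][C:9]1=O)[C@](C)(Cl)C2`, with C3 and C4 as its bridgeheads and three bridges of two atoms each between them. The first bridge consists of C5 and C7, joined by a double bond, with C5 bonded to C3 and C7 bonded to C4. The second consists of C9 and O6: C9 is bonded to C3, O6 is bonded to C4, and C9 also carries a carbonyl oxygen. The third bridge is a ring methylene on C3 and, on C4, a carbon bearing a methyl group and a chlorine atom.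

What else sits at the reacting atoms? C3 bears a methyl ester group, while C4, C5 and C7 carry one hydrogen each.

Which bonds change? Two bonds break, C3-C9 and C4-O6, and no new bond forms between separate atoms. The bridge of C9 and O6 departs with its carbonyl oxygen as `O=[C:9]=[O:6]`, and O6-C9 rises to a double bond. What remains? You are left with a six-membered ring, `COC(=O)[C:3]1=[CH:5][CH:7]=[CH:4][C@](C)(Cl)C1`. In it, C3-C5 rises to a double bond, C7-C4 rises to a double bond, and C5-C7 drops to a single bond.

The geometries are those optimised in the gas phase, and a solvent model enters by single-point energies on them; barriers are told in electronic energy, at B3LYP-D3(BJ)/def2-SVP; as its zero a barrier has the reactant at its lowest located minimum. For this step a barrier of 27.6 kcal/mol in a conductor-like polarizable continuum model of acetonitrile stands beside one of 27.9 kcal/mol in the SMD (solvation model based on density) continuum model of acetonitrile; the shift with the change of model is +0.3 kcal/mol. Taking the 400 counted steps of the class together, a median shift of +0.3 kcal/mol is found, and a span of +0.1 kcal/mol to +0.4 kcal/mol for eight of ten; this step, itself counted, lies within that span. As for a further step of this class, its barrier in the conductor-like model of acetonitrile plus 0.3 kcal/mol stands for the one in the SMD model of acetonitrile, the margin being 0.2 kcal/mol, the farthest that the span runs from its median; the margin tells how well the one model's barrier can stand in for the other's, nothing on either model's accuracy; the margin of this class is larger than half of its median shift (0.2 kcal/mol against 0.3 kcal/mol): in eight of ten counted steps the barrier shifts the same way, by +0.1 kcal/mol at one end and +0.4 kcal/mol at the other. For the step at hand, 27.6 kcal/mol plus 0.3 kcal/mol gives 27.9 kcal/mol, the very value computed in the SMD model of acetonitrile, to the tenth; with nothing added the gap would be 0.3 kcal/mol. On the same geometries the more reliable ωB97M-V/def2-TZVP puts this step's gas-phase barrier 7.5 kcal/mol higher than B3LYP-D3(BJ)/def2-SVP does.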